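`C1CCC(C[CH2:8][N+:5]#[C-:4])C1>>C1CCC(C[CH2:8][C:4]#[N:5])C1`

`CCOC[CH2:8][N+:5]#[C-:4]>>CCOC[CH2:8][C:4]#[N:5]`

Read from left to right, both reactions drawn here are of one class: each is a rearrangement of an isocyanide to a nitrile.

One group separates the two structures: the cyclopentyl member carries a saturated ring of five carbon atoms where the ethoxy member carries an ethoxy group. Each reactant is an isocyanide on a two-carbon chain. C8 is a methylene carbon bonded to N5, N5 is triply bonded to the terminal C4, and the drawing places a formal positive charge on N5 and a formal negative charge on C4. In both reactions the C8-C4 bond forms and the C8-N5 bond breaks. The changed group stands on the unlabelled methylene carbon bonded to C8, attached through a ring carbon in the cyclopentyl member and through the ether oxygen in the ethoxy member. Its attaching atom thus lies two bonds from C8. Each product is a nitrile without formal charges, with N5 as the terminal atom and the changed group intact.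

The geometries come from B3LYP-D3(BJ)/def2-SVP for both levels; the numbers compared are electronic energies in the gas phase; both members' barriers are counted from the reactant at its lowest located minimum; no lower barrier is named where the two lie within 1.0 kcal/mol. At B3LYP/def2-SVP the calculation gives 43.3 kcal/mol for the cyclopentyl member and 45.5 kcal/mol for the ethoxy member; the gap is 2.2 kcal/mol, and the lower barrier is the cyclopentyl member's. The cyclopentyl member comes to a barrier of 43.1 kcal/mol at B3LYP-D3(BJ)/def2-SVP, the ethoxy member to one of 44.6 kcal/mol, a gap of 1.5 kcal/mol with the cyclopentyl member as the lower. The cyclopentyl member's barrier moves by -0.2 kcal/mol from B3LYP/def2-SVP to B3LYP-D3(BJ)/def2-SVP, the ethoxy member's by -0.9 kcal/mol; the gap, the ethoxy member's barrier less the cyclopentyl member's, goes from +2.2 kcal/mol to +1.5 kcal/mol: a move of 0.7 kcal/mol. Taking the counted pairs of the class together, 134 pairs of 132 reactions, the same change of level moves a barrier by 0.3 kcal/mol in the median and a pair's gap by 0.1 kcal/mol, sizes without sign; eight of ten gaps move by 0.3 kcal/mol or less; where the gap is called at B3LYP/def2-SVP, in 13 pairs, the order holds at B3LYP-D3(BJ)/def2-SVP in 11, turns in none and is too close to call in 2; this pair is among those counted. When a further pair of the class is taken up, the gap at B3LYP/def2-SVP carries over to B3LYP-D3(BJ)/def2-SVP as it is, within 0.3 kcal/mol in eight cases of ten; against a gap's 0.1 kcal/mol, a barrier's own median move is 0.3 kcal/mol: twice as much or more; how true either level is lies outside these numbers. With 0.7 kcal/mol, the move of this pair's gap lies beyond the 0.3 kcal/mol that eight of ten keep; the cyclopentyl member has the lower barrier at B3LYP/def2-SVP and at B3LYP-D3(BJ)/def2-SVP alike: the order holds.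

How often such an estimate holds was counted on some computed cases of the class; for further cases it may hold less often.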